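`[OH:10][CH2:6][OH:2].C[C:8](N)=[O:3]`

Which bonds have to be made and broken among C6, H6, O10, H10, C8 and O3? Read them off the drawn reaction: `[OH:10][CH2:6][OH:2].C[C:8](N)=[O:3]>>[OH:2][CH:6]=[O:10].C[CH:8](N)[OH:3]`. A carbon-hydrogen bond forms, a hydrogen-oxygen bond forms, a carbon-hydrogen bond breaks, a hydrogen-oxygen bond breaks, a carbon-oxygen single bond becomes a double bond and a carbon-oxygen double bond becomes a single bond: this pattern the step shares with the other members of its class, steps that start from two molecules, all from a public data set, all recomputed alike. Membership goes by the changing bonds and by which of them share an atom, not by what else the molecules bear; the largest member has 9 non-hydrogen atoms.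

What are the two molecules? `[OH:10][CH2:6][OH:2]` is methanediol: its carbon C6 bears two hydrogens, H6 among them, and two hydroxyl groups, one made of O10 and H10, the other on O2. `C[C:8](N)=[O:3]` is acetamide: C8 bears a methyl group and an amino group and is double-bonded to O3. Where does each named hydrogen go? H6 passes from C6 to C8, so C6-H6 breaks and H6-C8 forms. H10 passes from O10 to O3, so O10-H10 breaks and H10-O3 forms. Which carbon-oxygen bonds change as drawn? C6-O10 rises to a double bond, and C8-O3 drops to a single bond. At the saddle point, C6, H6, C8, O3, H10 and O10 form a six-membered ring, with O2 outside it. What is new in the products? Formic acid, `[O:10]=[CH:6][OH:2]`, has a double bond from C6 to O10, and one hydrogen remains on C6. In `C[CH:8](N)[OH:3]`, C8 now bears the former H6 and a hydroxyl group made of O3 and the former H10.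

On geometries from B3LYP-D3(BJ)/def2-SVP throughout: electronic energies in the gas phase, with barriers from the separated molecules. Between M06-2X/def2-TZVP and ωB97M-V/def2-TZVP this step's barrier moves by +0.9 kcal/mol: from 33.6 kcal/mol to 34.5 kcal/mol. Its class, 30 steps computed alike, has a median of +1.1 kcal/mol for that change, with eight of ten from +0.3 kcal/mol to +1.7 kcal/mol: this step lies inside that span. For a next step of this class computed alike, add the class's median to its barrier at M06-2X/def2-TZVP and allow 0.8 kcal/mol either way for the barrier at ωB97M-V/def2-TZVP: the sum lay that near in eight of ten or more of the steps counted. If nothing is added, this step's barrier at M06-2X/def2-TZVP is 0.9 kcal/mol off the one at ωB97M-V/def2-TZVP; once the median is added the distance is 0.2 kcal/mol (the sum: 34.7 kcal/mol): within the allowance. This step is itself among the 30 steps counted.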